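`C1CC1[C:4]#[N+:5][CH2-:9].C/[N:8]=[CH:1]/CC(F)(F)F`

Two bonds have to be made here, C4-C1 and C9-N8, and you find none drawn as broken in `C1CC1[C:4]#[N+:5][CH2-:9].C/[N:8]=[CH:1]/CC(F)(F)F>>C[N:8]1[CH2:9][N:5]=[C:4](C2CC2)[C@H:1]1CC(F)(F)F`. What gives way, then? C1-N8 drops to a single bond, and C4-N5 drops from a triple to a double bond. As drawn, from left to right, this step is a 1,3-dipolar cycloaddition of a nitrile ylide to an imine.

Now read the partners as you would at the board. In `[CH2-:9][N+:5]#[C:4]C1CC1`, C4 carries the cyclopropyl ring, N5 has a formal plus charge, and C9, the methylene end, has a formal minus charge. In `C/[N:8]=[CH:1]/CC(F)(F)F`, C1 carries the trifluoroethyl group and N8 carries a methyl group. Where does each end of the chain go? C4 joins C1, and C9 joins N8. The product `C[N:8]1[CH2:9][N:5]=[C:4](C2CC2)[C@H:1]1CC(F)(F)F` holds a ring of five atoms, C1, C4, N5, C9 and N8, with the cyclopropyl ring on C4.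

All of that you can read off the drawing. The energies you cannot. The saddle point and the minima on both sides were optimised at B3LYP-D3(BJ)/def2-SVP, and each other level here is a single point on those geometries. How high is the barrier at the geometry's own level? What number does each other level give on the same structures, and how far does it lie from the first? The level is B3LYP-D3(BJ)/def2-SVP in the gas phase, the energies are given in electronic energy and a barrier is counted from the separated molecules, unless something else is named.

Start at the geometry's own level, where the calculation finds a barrier of 3.4 kcal/mol at B3LYP-D3(BJ)/def2-SVP in the gas phase, in electronic energy, above the separated molecules. Step to the next level and you read a barrier of 11.8 kcal/mol at B3LYP/def2-SVP//B3LYP-D3(BJ)/def2-SVP in the gas phase, in electronic energy, above the separated molecules. Another functional on the same basis set brings a barrier of 2.7 kcal/mol at PBE0-D3(BJ)/def2-SVP//B3LYP-D3(BJ)/def2-SVP in the gas phase, in electronic energy, above the separated molecules. A further functional, with another basis set, yields a barrier of 7.0 kcal/mol at ωB97X-D/def2-TZVP//B3LYP-D3(BJ)/def2-SVP in the gas phase, in electronic energy, above the separated molecules. Back with the opening functional, now on a different basis set, you meet two numbers, a barrier of 1.8 kcal/mol at B3LYP-D3(BJ)/6-31G(d)//B3LYP-D3(BJ)/def2-SVP in the gas phase, in electronic energy, above the separated molecules and a barrier of 8.2 kcal/mol at B3LYP-D3(BJ)/6-31G(d)//B3LYP-D3(BJ)/def2-SVP in the gas phase, in electronic energy, above the complex of the two partners. One caution: in a basis of this size each partner borrows the other's basis functions once the two are close, which lowers the complex and the transition state by a few kcal/mol against the separated molecules (basis-set superposition).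

What about the product side? Begin again at the geometry's own level, which gives a reaction energy of -61.9 kcal/mol at B3LYP-D3(BJ)/def2-SVP in the gas phase, in electronic energy, between the separate, relaxed molecules of the two sides. The next level brings a reaction energy of -52.9 kcal/mol at B3LYP/def2-SVP//B3LYP-D3(BJ)/def2-SVP in the gas phase, in electronic energy, between the separate, relaxed molecules of the two sides. Then comes a reaction energy of -71.5 kcal/mol at PBE0-D3(BJ)/def2-SVP//B3LYP-D3(BJ)/def2-SVP in the gas phase, in electronic energy, between the separate, relaxed molecules of the two sides. After that you have a reaction energy of -64.7 kcal/mol at ωB97X-D/def2-TZVP//B3LYP-D3(BJ)/def2-SVP in the gas phase, in electronic energy, between the separate, relaxed molecules of the two sides. The remaining level, on its own basis set, gives a reaction energy of -63.3 kcal/mol at B3LYP-D3(BJ)/6-31G(d)//B3LYP-D3(BJ)/def2-SVP in the gas phase, in electronic energy, between the separate, relaxed molecules of the two sides.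

Now return to the barrier. How far does each single point lie from the geometry's own level? Keep the same order of levels, and you can write the answers down one by one. For the opening single point, in electronic energy in the gas phase, the change from B3LYP-D3(BJ)/def2-SVP to B3LYP/def2-SVP//B3LYP-D3(BJ)/def2-SVP raises the barrier, counted from the separated molecules, by 8.4 kcal/mol. For the second, in electronic energy in the gas phase, the change from B3LYP-D3(BJ)/def2-SVP to PBE0-D3(BJ)/def2-SVP//B3LYP-D3(BJ)/def2-SVP moves the barrier, counted from the separated molecules, by 0.7 kcal/mol: the two values count as about the same. For the third, in electronic energy in the gas phase, the change from B3LYP-D3(BJ)/def2-SVP to ωB97X-D/def2-TZVP//B3LYP-D3(BJ)/def2-SVP raises the barrier, counted from the separated molecules, by 3.6 kcal/mol. And for the fourth, in electronic energy in the gas phase, the change from B3LYP-D3(BJ)/def2-SVP to B3LYP-D3(BJ)/6-31G(d)//B3LYP-D3(BJ)/def2-SVP lowers the barrier, counted from the separated molecules, by 1.6 kcal/mol.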